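`CC(C)/[CH:3]=[S+:8]/[O-:2].C/[CH:5]=[CH:9]\C(F)(F)F>>CC(C)[C@H:3]1[S:8][O:2][C@H:9](C(F)(F)F)[C@@H:5]1C`

`CC(C)/[CH:3]=[S+:8]/[O-:2].C/[CH:5]=[CH:9]\c1ccco1>>CC(C)[C@H:3]1[S:8][O:2][C@H:9](c2ccco2)[C@@H:5]1C`

One class holds both reactions shown: taken from left to right as drawn, either one is a 1,3-dipolar cycloaddition of a sulfine (a thiocarbonyl oxide) to an alkene.

The single change between the two structures is the group on C9: a trifluoromethyl group in the trifluoromethyl member, a 2-furyl ring in the 2-furyl member. In both members the left-hand side holds two separate molecules. One is the sulfine, with an isopropyl group on C3, a double bond from C3 to S8, a positive formal charge on S8 and a negative one on O2. The other is an alkene with a double bond between C5 and C9, a methyl group on C5 and the varied group on C9. The right-hand side holds one molecule, a five-membered ring of C3, S8, O2, C9 and C5 in that order, with no formal charges. Two bonds form, the same in both members. C3-C5 forms, joining the sulfine carbon to the methyl-bearing alkene carbon. O2-C9 forms, joining the sulfine oxygen to the other alkene carbon. C3-S8 drops to a single bond, and C5-C9 drops to a single bond. The changed group stands directly on C9 on both sides: on the left on an alkene carbon, on the right on the ring carbon bonded to O2. C9 is an atom whose bonds change.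

Reaction energies are ranked with their signs, the more negative being the lower, and not ranked at 1.0 kcal/mol or less apart; the structures of reactants and products were optimised once, at B3LYP-D3(BJ)/def2-SVP, and both levels use them; the four reaction energies are electronic energies, computed for the gas phase; both reaction energies are defined alike: the difference between the separate, relaxed molecules of the two sides, with the left-hand side subtracted.

Taken at B3LYP-D3(BJ)/def2-SVP, the reaction energy is -44.6 kcal/mol in the trifluoromethyl member's case and -39.3 kcal/mol in the 2-furyl member's: the trifluoromethyl member is lower in reaction energy by 5.3 kcal/mol.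

The reaction energies at B3LYP-D3(BJ)/def2-TZVP are -24.2 kcal/mol (the trifluoromethyl member) and -21.0 kcal/mol (the 2-furyl member); the trifluoromethyl member's reaction energy is the lower of the two, by 3.2 kcal/mol.

Run the 2-furyl member's reaction forwards and the trifluoromethyl member's backwards, on paper: the energy of that exchange is the 2-furyl member's reaction energy less the trifluoromethyl member's.

The shifts from B3LYP-D3(BJ)/def2-SVP to B3LYP-D3(BJ)/def2-TZVP are +20.4 kcal/mol (the trifluoromethyl member) and +18.3 kcal/mol (the 2-furyl member); the difference was +5.3 kcal/mol and becomes +3.2 kcal/mol: a change of 2.1 kcal/mol.

Within the class (480 counted pairs from 376 reactions), a reaction energy shifts by 18.3 kcal/mol in the median, a difference by 0.6 kcal/mol (sizes only); eight in ten differences change by 1.5 kcal/mol at most; a lower member can be named at B3LYP-D3(BJ)/def2-SVP in 374 pairs: at B3LYP-D3(BJ)/def2-TZVP the same member is lower in 329, the other in 2, and the call is too close in 43; this pair is part of that count.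

If a further pair from the class is to be judged, take the difference as it stands at B3LYP-D3(BJ)/def2-SVP and use that value at B3LYP-D3(BJ)/def2-TZVP: eight pairs out of ten stay within 1.5 kcal/mol; the lower member stays the lower in 329 of 374 pairs that can be ranked; one reaction energy alone shifts by 18.3 kcal/mol in the median, at least double the 0.6 kcal/mol of a difference; whether either level is right in itself, these counts do not say.

The rule, applied to this pair, misses by 2.1 kcal/mol, outside the 1.5 kcal/mol allowed; at B3LYP-D3(BJ)/def2-SVP as at B3LYP-D3(BJ)/def2-TZVP, the lower reaction energy belongs to the trifluoromethyl member.

How often such an estimate holds was counted on some computed cases of the class; for further cases it may hold less often.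

With the geometries unchanged, a better level, ωB97M-V/def2-TZVP, gives reaction energies of -34.3 kcal/mol for the trifluoromethyl member and -32.4 kcal/mol for the 2-furyl member.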